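Notes to self on this step, `[H]/N=[CH:2]\[C:9](C)(C)[CH2:5][O:1]C>>[H]/N=[CH:2]\[CH:5]=[C:9](C)C.C[OH:1]`. What sits where in the reactant `[H]/N=[CH:2]\[C:9](C)(C)[CH2:5][O:1]C`: C9 is a quaternary carbon carrying two methyl groups, the imine carbon C2 and the methylene carbon C5. C5 carries H5, a second hydrogen and the methoxy oxygen O1. C2 is doubly bonded to a nitrogen that bears one hydrogen. The products are `[H]/N=C\C=C(C)C` and `CO`.

Set the two drawings side by side and list the changes. C5-H5 breaks and C5-O1 breaks, and O1-H5 forms, which gives methanol. C9-C2 breaks and C5-C2 forms, so the imine carbon is attached to C9 in the reactant and to C5 in the product. C9-C5 rises to a double bond. In the product this new double bond stands next to the carbon-nitrogen double bond, with both methyl groups on C9.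

What would one expect with the structures alone? The forecaster pictured a removal of methanol from one carbon, helped by a shift of the imine carbon onto that carbon. The forecaster reasoned that a neutral molecule without any medium around it would have to give up a strong bond to hydrogen and a carbon-oxygen bond in a cramped arrangement, so the barrier should sit high. The forecaster thought that the methyl groups and the conjugation of the product would help somewhat. For the hydrogen, the forecaster expected a transfer caught roughly in the middle between carbon and oxygen. It reasoned that the oxygen would still be tied to the carbon and could not reach the hydrogen along a good line, so the break from carbon should be somewhat further along than the new bond to oxygen.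

Now the saddle point, geometry before anything else. The calculation gives O1-H5 at 0.99 Å and C5-C2 at 2.05 Å and C5-H5 at 1.80 Å and C9-C2 at 1.60 Å and C5-O1 at 2.47 Å at the transition state. On the new bond to oxygen: the forecast of 1.28 Å for O1-H5 is 0.29 Å longer than the calculated value. On the bond from carbon to hydrogen: the forecast of 1.38 Å for C5-H5 is 0.42 Å shorter than the calculated value.

How far has each bond come? A word on definitions: the charges are IAO charges and the bond orders are of Wiberg's kind, in the IAO basis, at B3LYP-D3(BJ)/def2-SVP on the data set's geometries. For the methanol part, C5-H5 has made 85% of its change in bond order at the transition state, O1-H5 has made 84% of its change in bond order, and C5-O1 has made 83% of its change in bond order. On the hydrogen's two bonds: the blind forecast that C5-H5 would be further along than O1-H5 at the transition state stays open: the calculation does not settle it. The calculation also finds that C5-H5 and C5-O1 are about equally far along at the transition state. For the shift of the imine carbon, C5-C2 has made 23% of its change in bond order at the transition state, and C9-C2 has made 18% of its change in bond order. Setting the two groups against each other: C5-O1 is further along than C5-C2 at the transition state, and at the transition state, O1-H5 is further along than C9-C2. In bond orders, the bond order of C9-C2 at the transition state, 0.79, is larger than that of C5-O1, 0.17. C5-O1 is thus further broken than the forecaster expected when it pictured the oxygen still tied to the carbon. The bond between the two carbons of the coming alkene shows a bond order of 1.16 for C9-C5 at the transition state. Where does the charge sit in this picture? The calculation puts a charge of -0.53 e on O1, a charge of 0.32 e on H5 and a charge of -0.27 e on C5. As an overall measure, on average the several forming and breaking bonds stand at 58% of their change in bond order, and this is a central transition state. The spread among the bonds comes out as a synchronicity of 0.67 at the transition state.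

Then the energies. Convention for what comes next: the level is B3LYP-D3/TZVP in the gas phase and the energies are given in electronic energy, unless something else is named; a barrier is counted from the reactant as the data set optimised it on its own. The RGD1 data set gives the energies, at B3LYP-D3/TZVP; ours, on the set's geometries, are the bond orders and charges, at B3LYP-D3(BJ)/def2-SVP; the set assigned the saddle point to this reaction with a trained classifier, and it reports no path followed from it at a DFT level. The calculation gives a barrier of 85.1 kcal/mol in electronic energy at B3LYP-D3/TZVP in the gas phase (above the reactant as the data set optimised it on its own). On the height of the barrier: the blind forecast of 62.0 kcal/mol for the barrier in electronic energy at B3LYP-D3/TZVP in the gas phase (above the reactant as the data set optimised it on its own) lies 23.1 kcal/mol under the calculated value. Comparing the two sides, the calculation gives a reaction energy of 9.9 kcal/mol in electronic energy at B3LYP-D3/TZVP in the gas phase (between the molecules of the two sides, each as the data set optimised it on its own). For the way back, adding methanol to the conjugated imine, it gives a reverse barrier of 75.2 kcal/mol in electronic energy at B3LYP-D3/TZVP in the gas phase (above the separate products, each as the data set optimised it on its own).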